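How high is the barrier when a rhodium centre takes a pyridine carbon away from its hydrogen? The drawing sets out the whole step, from the start to the end form: `[Rh+2:5]<-1<-2<-3<-4([O:1]C(C(C)(C)C)=[O:6])(<-[cH]5[cH]1[cH-]2[cH]3[cH]54)<-[n:4]1c(cc(COc2ccc(NC(C)=O)cc2)nc1-c1[cH:3]cccn1)C>>[Rh+2:5]<-1<-2<-3<-4<-5(<-[cH-]6[cH]2[cH]5[cH]3[cH]46)([c:3]2cccnc2-c2nc(COc3ccc(NC(=O)C)cc3)cc([n:4]21)C)<-[O:1]=C(C(C)(C)C)[OH:6]`. The change drawn is a metalation of an aromatic carbon by rhodium, with the proton passed to a bound carboxylate. The ligands on Rh5 at the start include cyclopentadienyl and pivalate. Energies and structures were taken from OrbMol v2, which is a neural network potential. Rh5 also holds N4 of a pyrimidine ring, and that ring carries a methyl group, a methylene arm leading through an ether oxygen to a phenyl ring with an acetamide group, and a pyridine ring whose carbon C3 bears H3. At the start C3 touches Rh5, though the drawing shows no bond. As drawn, Rh5-C3 and H3-O6 form, and C3-H3 breaks. At the end a ring runs from Rh5 through C3 and the carbons linking the pyridine and pyrimidine to N4, and the acid formed from the pivalate stays on the metal through O1.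

A forecast was made with the structures, the kind of step and a remark on the starting form, and with no number in hand. The forecaster took the metal for a cationic rhodium under a small, unsubstituted ring, electrophilic and open enough for C3 to lean toward Rh5 from the start, with part of the approach cost already paid. It saw N4 as the anchor of the substrate and the pyridine ring as twisted to present its carbon-hydrogen bond to the metal. It read the pivalate as a strong internal base, with O6 placed to pull H3 while O1 stayed on rhodium, and it pictured a concerted saddle point in which the metal accepted the bonding pair as the proton left. The electron-poor pyridine seemed to make H3 more acidic but C3 a weaker donor, and these effects were taken to offset each other, which left a moderate barrier over a preorganised start. The saddle point was placed fairly centrally, with the bond from Rh5 to C3 almost formed and the carbon-hydrogen bond well stretched. For the finish, a strong rhodium-aryl bond and a new chelate were weighed against the loss of an anionic oxygen-rhodium bond and against lone-pair repulsion between the pyridine nitrogen and the free pyrimidine nitrogen, and the step was judged slightly uphill.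

OrbMol v2 aims to copy ωB97M-V/def2-TZVPD, and a small network taught at this level on like steps corrected the electronic energies. The system is a cation with one charge, taken without a counterion. The start is the form with one carboxylate arm free, and the cost of getting there from the chelate is left out. Gas-phase electronic energy is meant, measured from the starting form. The calculated path passes through a saddle point 4.3 kcal/mol above the start. The barrier rests on a single initial conformer. On the barrier the forecaster said 12.0 kcal/mol, which is 7.7 kcal/mol too high. The electronic energies contain no zero-point energy, while a hydrogen moves in this step. Counted from the start, the final form is 17.2 kcal/mol lower. The guess for the end minus the start, 3.0 kcal/mol, lay 20.2 kcal/mol too high.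

The three geometries give the distances along the step. At the top Rh5-C3 is 2.22 Å; it is 2.54 Å at the outset and 2.02 Å at the finish. For Rh5-C3 at the saddle point the guess came to 2.17 Å, 0.05 Å too short. C3-H3 is 1.08 Å at the outset and 1.25 Å at the top. On C3-H3 at the saddle the forecaster gave 1.35 Å, which is 0.10 Å too long. H3-O6 is 1.43 Å at the top and 0.98 Å at the finish. Rh5-O1 is 2.02 Å at the outset, 2.06 Å at the top and 2.14 Å at the finish. The path of the proton and the frame around the metal are read in the angles. The angle C3-H3-O6 measures 161° at the top, and the angle O1-Rh5-C3 measures 101° at the top. The angle N4-Rh5-C3 is 78° at the top and 79° at the finish. The earlier and later steps of the cycle were not calculated.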